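`C/[CH:1]=[N:2]\[CH3:6].C/[N:3]=[CH:4]/C`

Let us start with what the board shows. In one molecule C1 carries a methyl group and is double-bonded to N2, and N2 carries the methyl carbon C6, which holds H6. In the other molecule C4 carries a methyl group and is double-bonded to N3, and N3 carries a methyl group of its own. We write the reaction as `C/[CH:1]=[N:2]\[CH3:6].C/[N:3]=[CH:4]/C>>C[NH:3][CH:4](C)[CH:1](C)[N:2]=[CH2:6]`.

Reading the two sides against each other, we see that C4-C1 forms, N3-H6 forms and C6-H6 breaks. C4-N3 drops to a single bond, C1-N2 drops to a single bond, and C6-N2 rises to a double bond. The reacting atoms form a ring of six atoms at the transition state.

What would one expect from these structures alone? The forecaster pictured one cyclic arrangement with no room for an intermediate, so it expected a path in one stage. The forecaster mistook C6-H6, which is aza-allylic, for an unactivated methyl carbon-hydrogen bond and reasoned that breaking it would be costly, and it expected two neutral partners to get no strong polar help. It mistakenly thought both partners would lose conjugation as well, though each has only an isolated carbon-nitrogen double bond. The forecaster expected the hydrogen shift to lead, with C6-H6 already stretched and C4-C1 still long. The forecaster judged that strong bond reorganization would put the transition state in the centre of the path.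

Now we turn to the calculation. For all that comes, energies are given in electronic energy at B3LYP-D3(BJ)/def2-SVP in the gas phase, unless something else is named, and a barrier is counted from the complex of the two partners. In the same way, by bond order is meant the Wiberg bond order in the IAO basis, by charge the IAO charge.

Our eyes go on C4-C1, N3-H6 and C6-H6. 3% into the stretch of the path in which the bonds change, the electronic energy at B3LYP-D3(BJ)/def2-SVP in the gas phase stands at 11.6 kcal/mol above the complex of the two partners; C4-C1 is 2.60 Å long (bond order 0.04), N3-H6 is 1.85 Å long (0.07), C6-H6 is 1.11 Å long (0.86).

How high is the saddle point? The calculation puts it at a barrier of 31.3 kcal/mol in electronic energy above the complex of the two partners at B3LYP-D3(BJ)/def2-SVP in the gas phase. Beside it stands a barrier of 38.3 kcal/mol in electronic energy above the complex of the two partners at ωB97M-V/def2-TZVP//B3LYP-D3(BJ)/def2-SVP in the gas phase. The blind forecast of 40.0 kcal/mol for the barrier in electronic energy above the complex of the two partners at B3LYP-D3(BJ)/def2-SVP in the gas phase was 8.7 kcal/mol too high.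

Where does the transition state lie? The transition state lies at 38% of the stretch of the path in which the bonds change. On its position, the blind forecast that the transition state would be central holds: judged by how far the bond changes have come, the transition state is central. The forecast that the path would run in one stage holds: the path has a single stage.

We stay at that saddle point and put the three bonds C6-H6, N3-H6 and C4-C1 next to one another. At the transition state, C6-H6 is further along than C4-C1, and at the transition state, C4-C1 is less advanced than N3-H6. C6-H6 and N3-H6 are about equally far along at the transition state. Over the whole stretch, C6-H6 reaches half of its change at 34% of the stretch of the path in which the bonds change, and C4-C1 reaches half of its change at 55% of that stretch. As for the sequence, the blind forecast that C6-H6 would change before C4-C1 along the path has the numbers leaning in its favour: they put C6-H6 ahead, though not by enough on every measure for a firm call.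

Then we read C4-C1, N3-H6 and C6-H6 once more. 99% into the stretch of the path in which the bonds change, the electronic energy at B3LYP-D3(BJ)/def2-SVP in the gas phase stands at 4.7 kcal/mol above the complex of the two partners; C4-C1 is 1.79 Å long (bond order 0.82), N3-H6 is 1.01 Å long (0.89), C6-H6 is 2.27 Å long (0.02). At 99% of that stretch the path is not yet at its end: the energy there lies 11.9 kcal/mol above the minimum at the product end of the path. The computed step has a reaction energy of -7.2 kcal/mol in electronic energy between the minima at the two ends of the path at B3LYP-D3(BJ)/def2-SVP in the gas phase.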